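Start with the drawing and the groups around the atoms that react: `CS[C:1](=[S:3])[O:4][C@@H:6](C)[CH2:2]C#N>>CS[C:1]([SH:3])=[O:4].C/[CH:6]=[CH:2]/C#N`. As drawn, from left to right, this step is a Chugaev elimination.

The reactant, `CS[C:1](=[S:3])[O:4][C@@H:6](C)[CH2:2]C#N`, is one open-chain molecule with no formal charge on any atom. A methylthio group sits on C1, and S3 is a thione sulfur, drawn with a double bond to C1. O4 is the ester oxygen, and it links C1 to C6. C6 is a stereocentre that carries a methyl group. Its neighbour C2 carries the cyano group and H2.

The product side holds two neutral molecules. One of them, `CS[C:1](=[O:4])[SH:3]`, contains C1, O4, S3 and H2, and here S3 is a thiol sulfur. The other, `C/[CH:6]=[CH:2]/C#N`, contains C2 and C6, and it is an alkene with the methyl and cyano groups drawn trans to each other. C6 is no longer a stereocentre in this alkene.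

The one new bond is H2-S3. Two bonds are gone: H2-C2 breaks and C6-O4 breaks. C2-C6 rises to a double bond. O4-C1 rises to a double bond as well, and C1-S3 drops to a single bond. At the transition state the reacting atoms form a ring of six atoms: S3, C1, O4, C6, C2 and H2.

Everything here is at B3LYP-D3(BJ)/def2-SVP in the gas phase, the geometries and harmonic frequencies too; both reaction energies are differences between the separate, relaxed molecules of the two sides, product side less reactant side; the class is one in which one molecule becomes two; free energies are for ideal gases at 298.15 K, each species at 1 atm. The electronic reaction energy of this step, 13.4 kcal/mol, becomes -4.8 kcal/mol in free energy: the correction amounts to -18.2 kcal/mol. By itself the entropy term is -14.0 kcal/mol: each of the two products has translation and rotation of its own, where the one reactant had a single share; the rest of the correction, -4.2 kcal/mol, is zero-point energy and thermal enthalpy. Class aside, over 8,144 computed steps in which one molecule becomes two, none larger than 24 non-hydrogen atoms, the median correction is -15.1 kcal/mol, four in five from -17.1 kcal/mol to -13.3 kcal/mol; a step of an unknown class can go by this: take 15.1 kcal/mol off its electronic reaction energy, give or take 2.0 kcal/mol. The margin is too narrow for some kinds of splitting, though, which take off about 18 kcal/mol. In this class by itself 152 steps are counted: a median correction of -18.1 kcal/mol, with four in five from -19.3 kcal/mol to -17.2 kcal/mol; this step's own correction lies inside that range. The finer rule puts the reaction energy in free energy of a further step of the class at its electronic reaction energy less 18.1 kcal/mol, margin 1.2 kcal/mol, that range's farthest reach from its median; the two margins come from how far the corrections scatter; the error of the level itself is in neither. Here the rule by the count of molecules yields -1.7 kcal/mol and the calculation -4.8 kcal/mol: a gap of 3.1 kcal/mol, outside that rule's margin of 2.0 kcal/mol. With the class known, 13.4 kcal/mol less 18.1 kcal/mol comes to -4.7 kcal/mol, which leaves 0.1 kcal/mol to the computed -4.8 kcal/mol, inside the class's margin of 1.2 kcal/mol; on this step the class's rule is the closer of the two.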